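Start from the groups at the reacting atoms, as drawn: `CNC(=O)[C@@H]1C[C@H:4]2[CH:7]=[N:8][C@:6]1(C)[N:5]=[N:9]2>>CNC(=O)[C@@H]1C[CH:4]=[CH:7][N:8]=[C:6]1C.[N:9]#[N:5]`. The step drawn here, read from left to right, is a retro-Diels-Alder loss of dinitrogen from the bicyclic adduct of an azine and an alkene. C6 is a quaternary bridgehead: it carries a methyl group, N5, N8 and the ring methine that holds the amide group, whose nitrogen bears a methyl. C4, the other bridgehead, carries one hydrogen, N9, C7 and a ring methylene. Three two-atom bridges link C4 and C6: N5-N9, drawn double; C7-N8, drawn double, with one hydrogen on C7; and the methine-methylene pair. Two bonds break, C6-N5 and N9-C4, and the N5-N9 unit leaves as dinitrogen, in which N5-N9 rises to a triple bond. The other product is a six-membered ring with one nitrogen: C6-N8 rises to a double bond, C4-C7 rises to a double bond, and C7-N8 drops to a single bond. C6 now bears its methyl group, N8 and the methine; C4 bears its hydrogen, C7 and the methylene. The geometries come from B3LYP-D3(BJ)/def2-SVP; the barriers, electronic energies in the gas phase, count from the reactant at its lowest located minimum. From M06-2X/def2-TZVP to ωB97M-V/def2-TZVP this step's barrier goes from 10.6 kcal/mol to 12.0 kcal/mol: by +1.4 kcal/mol. Over 376 steps of the class, computed alike, that change has a median of +1.3 kcal/mol; its middle eight tenths run from +1.2 kcal/mol to +1.5 kcal/mol: this step lies inside that span. Take the barrier at M06-2X/def2-TZVP of a next step computed alike and add the median of its class; the barrier at ωB97M-V/def2-TZVP should lie within 0.2 kcal/mol of that: eight of ten or more of the counted steps lay inside. Left as it stands, this step's 10.6 kcal/mol at M06-2X/def2-TZVP lies 1.4 kcal/mol from its barrier at ωB97M-V/def2-TZVP; the sum with the median, 11.9 kcal/mol, is 0.1 kcal/mol off, within the allowance. The 376 steps counted include this step.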